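`C[C:2]([CH:3]=[CH2:6])=[CH2:1].COC(=O)[C:4](F)=[CH2:8]`

What does exchanging the methyl group on C2 of the diene for a methoxy group do to the barrier of this ring closure and to its transition state?

The methyl member is drawn as `C[C:2]([CH:3]=[CH2:6])=[CH2:1].COC(=O)[C:4](F)=[CH2:8]>>COC(=O)[C@@:4]1(F)[CH2:1][C:2](C)=[CH:3][CH2:6][CH2:8]1`. The methoxy member has the diene `[CH2:6]=[CH:3][C:2](=[CH2:1])OC` in place of `[CH2:6]=[CH:3][C:2](=[CH2:1])C`, and its partner is again `[CH2:8]=[C:4](F)C(=O)OC`. In that partner, C4 carries the fluorine and the ester group, and C8 is a bare methylene end. On the diene, C1 and C6 are the methylene ends. Two bonds form, C6-C8 and C1-C4, and a six-membered ring closes. C3-C2 rises to a double bond, while C6-C3, C2-C1 and C8-C4 each drop to a single bond. The varied group sits on C2, which forms no new bond and stands next to C1, an atom of the forming bond C1-C4.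

The forecaster reasoned that the lone pair on the methoxy oxygen would raise the diene's filled frontier orbital and concentrate density at C1. It argued that the frontier gap would shrink, and that the oxygen at C2 would stabilise the forming bond to C4. The forecaster judged a methyl group to be a weak donor that would do the same job much less effectively. It concluded that the methoxy diene should have the lower barrier by a clear margin.

Energies are given in electronic energy at ωB97M-V/def2-TZVP//B3LYP-D3(BJ)/def2-SVP in the gas phase and a barrier is counted from the separated molecules, unless something else is named. The blind forecast that the methoxy member would have the lower barrier does not hold: the barrier in electronic energy above the separated molecules at ωB97M-V/def2-TZVP//B3LYP-D3(BJ)/def2-SVP in the gas phase for the methoxy member, 20.4 kcal/mol, is higher than that for the methyl member, 18.8 kcal/mol. As to the size, the blind forecast of 3.0 kcal/mol for the gap by which the methoxy member would lie below the other, both barriers taken in electronic energy above the separated molecules at ωB97M-V/def2-TZVP//B3LYP-D3(BJ)/def2-SVP in the gas phase, came out 4.6 kcal/mol too large. In the calculation, the barrier in electronic energy above the separated molecules at ωB97M-V/def2-TZVP//B3LYP-D3(BJ)/def2-SVP in the gas phase of the methoxy member lies 1.6 kcal/mol above that of the methyl member.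

Now the transition states. C1-C4 is the forming bond next to the varied group, and C6-C8 stands at the other end of the diene. C6-C8 at the transition state of the methyl member, 2.09 Å, is shorter than C1-C4, 2.43 Å. C6-C8 at the transition state of the methoxy member, 2.07 Å, is shorter than C1-C4, 2.41 Å.

For the progress of the bonds, by bond order is meant the Wiberg bond order in the IAO basis, at B3LYP-D3(BJ)/def2-SVP. Set side by side, the two members are about the same in the C6-C8 distance, the C1-C4 distance, the mean share of their change in bond order that the two forming bonds have made and the synchronicity, all at the transition state. As for the position on the path, the transition state is early in both members.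

Where does the step end? The reaction energy in electronic energy between the separate, relaxed molecules of the two sides at ωB97M-V/def2-TZVP//B3LYP-D3(BJ)/def2-SVP in the gas phase for the methyl member, -49.5 kcal/mol, and that for the methoxy member, -49.4 kcal/mol, are about the same.

One question remains: how far does the difference between the members hang on the level? The barrier in electronic energy above the separated molecules at B3LYP-D3(BJ)/def2-SVP in the gas phase for the methoxy member, 12.4 kcal/mol, is higher than that for the methyl member, 10.8 kcal/mol.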